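Start with the groups on the reacting atoms, read off `C[C:6]1=[C:5](c2ccc(C#N)cc2)[CH2:2][C:1](=[O:3])[CH2:7]1>>C[C:6]([C:5](c1ccc(C#N)cc1)=[CH2:2])=[CH2:7].[C-:1]#[O+:3]`: C5 carries a phenyl ring with a cyano group at the para position, C6 carries a methyl group, C2 and C7 are methylene carbons bearing only hydrogens, and C1 is the carbonyl carbon, double-bonded to O3. The ketone `C[C:6]1=[C:5](c2ccc(C#N)cc2)[CH2:2][C:1](=[O:3])[CH2:7]1` is a five-membered ring, running C1, C2, C5, C6, C7 and back to C1, with its one carbon-carbon double bond between C5 and C6. As drawn, from left to right, this step is a cheletropic loss of carbon monoxide from a cyclic ketone to a diene.

Now the bookkeeping, atom by atom. C1 sits between the two methylene carbons, and it loses both links: C2-C1 breaks and C7-C1 breaks. That takes C1 and O3 out of the ring as a separate molecule, `[C-:1]#[O+:3]`, drawn with a triple bond, a formal negative charge on C1 and a formal positive charge on O3. So C1-O3 is drawn double in the ketone and triple in the small product. What remains is an open chain of four carbons, C2, C5, C6, C7, and that chain is the backbone of the diene `[CH2:7]=[C:6](C)[C:5](=[CH2:2])c1ccc(C#N)cc1`. Inside the chain, C2-C5 rises to a double bond, C6-C7 rises to a double bond, and C5-C6 drops to a single bond. C2 and C7 are now the two methylene ends of the diene, and C5 and C6 are its inner carbons, still carrying the aryl ring and the methyl group. No hydrogen moves: C2 and C7 keep theirs. The cyano group and the phenyl ring stay outside the list of changing bonds, and so does the methyl group.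

Note for later: the two breaking bonds have different neighbours as drawn. C2 is attached to C5, the carbon with the aryl ring, and C7 is attached to C6, the carbon with the methyl group. The ketone is therefore unsymmetrical about C1, and the two bonds at C1 need separate numbers. Two questions remain for the path from the saddle point down to both ends. How far along are C2-C1 and C7-C1 at the saddle point, and where does this step stand among its like?

Energies are electronic, at B3LYP-D3(BJ)/def2-SVP in the gas phase, counted from the minimum at the reactant end of the path; how far a bond has come means the share made of its change in Wiberg bond order between the path's two ends. This step's barrier is 55.8 kcal/mol and its reaction energy +30.4 kcal/mol. The saddle point has C2-C1 at 2.07 Å (bond order 0.43) and C7-C1 at 2.16 Å (bond order 0.38). 58%: so far, on the mean, the two breaking bonds have come at the saddle point; over 333 steps of the class, computed alike, the median is 58%, and the middle eight tenths run from 56% to 60%: this step lies inside that span. These steps split at their median reaction energy, +28.4 kcal/mol: the less uphill half has its saddle points at a median of 57%, the other half at 58%: within a point of each other: in this class the two halves do not part; this step is of the more uphill half. Beside two other classes computed alike, from the most downhill on, each with its median reaction energy and the median of how far the bonds have come at its saddle points: a 1,3-dipolar cycloaddition of a nitrone to an alkyne, 223 steps: -43.3 kcal/mol, 31%; a transfer of two hydrogens from formic acid to an imine, drawn as one step, 37 steps: -17.3 kcal/mol, 50%; this step's class, 333 steps: +28.4 kcal/mol, 58%. Within 2 points of the median of this step's class: there lie eight of ten or more of its steps, and so much a next step of the class has to allow for. On the same geometries the more reliable ωB97M-V/def2-TZVP gives this step a reaction energy of +25.3 kcal/mol. At ωB97M-V/def2-TZVP the median reaction energy for this step's class would be about +24 kcal/mol in place of +28.4 kcal/mol.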